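`C1CC1[N+:6](=[CH2:5])[O-:9].FC(F)(F)C[C:2]#[CH:8]>>FC(F)(F)C[C:2]1=[CH:8][O:9][N:6](C2CC2)[CH2:5]1`

`COC(=O)C[N+:6](=[CH2:5])[O-:9].FC(F)(F)C[C:2]#[CH:8]>>COC(=O)C[N:6]1[CH2:5][C:2](CC(F)(F)F)=[CH:8][O:9]1`

The two reactions drawn here belong to one class: read from left to right, each is a 1,3-dipolar cycloaddition of a nitrone to an alkyne.

One thing separates the cyclopropyl member from the (methoxycarbonyl)methyl member: the group on N6. In the cyclopropyl member that group is a three-membered carbon ring, bonded to N6 through one of its carbons. In the (methoxycarbonyl)methyl member it is a methylene carrying a methyl ester, with the methylene carbon bonded to N6. Each nitrone has a methylene end, C5, double-bonded to N6, and N6 also holds O9; N6 carries the positive formal charge and O9 the negative one. The partner in both reactions is the same alkyne: its triple bond runs between C2 and C8, C8 carries a hydrogen, and C2 carries a methylene joined to a trifluoromethyl group. Two bonds form: C5-C2 and O9-C8. C5-N6 drops to a single bond, and C2-C8 drops to a double bond. No atom leaves. The changed group sits on N6, an atom whose bond to C5 changes, and it stands right next to C5 and O9, the two nitrone atoms that take on new bonds. Each product is a neutral five-membered ring of N6, C5, C2, C8 and O9, with nitrogen and oxygen side by side.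

The energies at both levels rest on the geometries optimised at B3LYP-D3(BJ)/def2-SVP; which barrier is the lower is said only for gaps over 1.0 kcal/mol; the two barriers have one kind of zero: the separated molecules; the kind of energy and the medium stay the same throughout: electronic energy, in the gas phase.

At B3LYP/def2-SVP one finds a barrier of 15.7 kcal/mol for the cyclopropyl member and of 12.1 kcal/mol for the (methoxycarbonyl)methyl member: the two lie 3.6 kcal/mol apart, and the (methoxycarbonyl)methyl member has the lower barrier.

For the cyclopropyl member the barrier at B3LYP-D3(BJ)/def2-SVP is 8.0 kcal/mol, for the (methoxycarbonyl)methyl member it is 2.8 kcal/mol; the (methoxycarbonyl)methyl member's is the lower by 5.2 kcal/mol.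

Set against B3LYP/def2-SVP, B3LYP-D3(BJ)/def2-SVP moves the cyclopropyl member's barrier by -7.7 kcal/mol and the (methoxycarbonyl)methyl member's by -9.3 kcal/mol; the gap between the two, counted as the (methoxycarbonyl)methyl member's barrier less the cyclopropyl member's, changes from -3.6 kcal/mol to -5.2 kcal/mol, by 1.6 kcal/mol.

Across 266 counted pairs of 274 reactions in this class, by size, the median move is 7.4 kcal/mol for a barrier and 0.6 kcal/mol for a gap, and eight gaps of ten move by 1.1 kcal/mol or less; of the 181 pairs whose gap is called at B3LYP/def2-SVP, the order is kept at B3LYP-D3(BJ)/def2-SVP by 157, turned round by 2 and too close to call for 22; this pair is among those counted.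

Turning to a further pair of the class, the gap at B3LYP-D3(BJ)/def2-SVP is estimated as the gap at B3LYP/def2-SVP, plus or minus 1.1 kcal/mol in eight cases of ten; against a gap's 0.6 kcal/mol, a barrier's own median move is 7.4 kcal/mol: twice as much or more; how true either level is lies outside these numbers.

With 1.6 kcal/mol, the move of this pair's gap lies beyond the 1.1 kcal/mol that eight of ten keep; the order of the two holds, with the (methoxycarbonyl)methyl member the lower at B3LYP/def2-SVP as at B3LYP-D3(BJ)/def2-SVP.

How often such an estimate holds was counted on some computed cases of the class; for further cases it may hold less often.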